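`N#C[C:8](C#N)=[CH:6][CH2:7][N:3]=[N+:9]=[N-:2]>>N#C[C:8](C#N)([CH:6]=[CH2:7])[N:2]=[N+:9]=[N-:3]`

`CC[C:8](CC)=[CH:6][CH2:7][N:3]=[N+:9]=[N-:2]>>CC[C:8](CC)([CH:6]=[CH2:7])[N:2]=[N+:9]=[N-:3]`

As drawn, from left to right, either reaction is a [3,3]-sigmatropic shift of an allylic azide (Winstein rearrangement).

One thing separates the two drawings: the cyano member has two cyano groups on C8, and the ethyl member has two ethyl groups there. Everything else in the two starting materials is the same. Each is an open-chain azide built on three carbons: C8 is double-bonded to C6, C6 carries one hydrogen and is joined to the methylene carbon C7, and C7 holds the azide through N3. The azide chain runs N3, N9, N2, with N2 at its free end. In both reactions N2-C8 forms and N3-C7 breaks. C7-C6 rises to a double bond, and C6-C8 drops to a single bond. The changed groups sit directly on a reacting atom: C8 is the atom that gains the new bond to nitrogen. They stay on C8 from starting material to product. The products are azides again, now attached at C8 through N2, with N3 as the free end. C8 then holds four groups: the azide, the pair of cyano or ethyl groups, and C6, which with C7 forms a vinyl group ending in a methylene.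

The energies in both media rest on the geometries optimised in the gas phase; no lower barrier is named where the two lie within 1.0 kcal/mol; either member's barrier starts from the reactant at its lowest located minimum; every barrier below is an electronic energy at B3LYP-D3(BJ)/def2-SVP. The cyano member comes to a barrier of 32.3 kcal/mol in the gas phase, the ethyl member to one of 23.0 kcal/mol: the ethyl member has the lower barrier, by 9.3 kcal/mol. In a conductor-like polarizable continuum model of toluene the barrier is 32.9 kcal/mol for the cyano member and 22.0 kcal/mol for the ethyl member: the two lie 10.9 kcal/mol apart, and the ethyl member has the lower barrier. With the change of medium the cyano member's barrier moves by +0.6 kcal/mol and the ethyl member's by -1.0 kcal/mol; with its sign, as the ethyl member's barrier less the cyano member's, the gap reads -9.3 kcal/mol and then -10.9 kcal/mol: a move of 1.6 kcal/mol. With 106 pairs of 82 reactions of this class counted, 0.8 kcal/mol is the median size of a barrier's move and 0.7 kcal/mol that of a gap's; eight of ten gaps move by 1.0 kcal/mol or less; the order that is called in the gas phase, in 92 pairs, stands in the conductor-like model of toluene in 91, is turned round in none and is too close to call in 1; the count takes in this pair too. For a further pair of this class, the gap in the gas phase carries over to the conductor-like model of toluene as it is, within 1.0 kcal/mol in eight cases of ten; a barrier by itself moves by 0.8 kcal/mol in the median, more than a gap (0.7 kcal/mol) but less than twice as far; these numbers are on the change of medium alone, not on how true the continuum model is. Worked on this pair: a move of 1.6 kcal/mol, beyond the allowance of 1.0 kcal/mol; the ethyl member has the lower barrier in the gas phase and in the conductor-like model of toluene alike: the order holds.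

How often such an estimate holds was counted on some computed cases of the class; for further cases it may hold less often.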